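Bonds to break in `C[Si](C)(C)C[C@@H:2]1[CH:7]=[CH:5][CH2:4][O:8][S@@:9]1=O>>C[Si](C)(C)C/[CH:2]=[CH:7]\[CH:5]=[CH2:4].O=[S:9]=[O:8]`: C2-S9 and C4-O8.

The step drawn here, read from left to right, is a retro-hetero-Diels-Alder loss of sulfur dioxide from a sultine to a diene.

The left side is one molecule, the sultine `C[Si](C)(C)C[C@@H:2]1[CH:7]=[CH:5][CH2:4][O:8][S@@:9]1=O`, with a ring of six atoms running C2, C7, C5, C4, O8, S9. S9 is the ring sulfur, bonded to C2 and O8, and it also carries an exocyclic oxygen through a double bond. The right side is two molecules: the open-chain diene `[CH2:4]=[CH:5]/[CH:7]=[CH:2]\C[Si](C)(C)C` and sulfur dioxide `O=[S:9]=[O:8]`. Cutting the ring at C2-S9 and C4-O8 gives one fragment with S9, O8 and the exocyclic oxygen, and another with the carbons C2, C7, C5 and C4.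

No bond joins two atoms that were apart on the left side; what is new on the right lies in the double bonds. C2-C7 rises to a double bond. C5-C4 rises to a double bond. C7-C5, the ring's double bond on the left, drops to a single bond. O8-S9 rises to a double bond, beside the sulfur-oxygen double bond that S9 already has.

C2 carries the trimethylsilylmethyl group and one hydrogen, and it is drawn as a stereocentre on the left, as is S9. C4 is a methylene on the left and a methylene end on the right. C2-C7 is drawn cis on the right, with the trimethylsilylmethyl group and C5 on the same side.

The level is B3LYP-D3(BJ)/def2-SVP in the gas phase, for geometries and harmonic frequencies too; both reaction energies are differences between the separate, relaxed molecules of the two sides, product side less reactant side; in this class one molecule becomes two; each species counts as an ideal gas at 1 atm, 298.15 K. A correction of -16.4 kcal/mol leads from this step's reaction energy of 14.1 kcal/mol in electronic energy to -2.3 kcal/mol in free energy. By itself the entropy term is -14.0 kcal/mol: each of the two products has translation and rotation of its own, where the one reactant had a single share; zero-point energy and thermal enthalpy make up the other -2.4 kcal/mol of the correction. Across all classes, over 8,144 computed steps in which one molecule becomes two (none larger than 24 non-hydrogen atoms), the middle one of the corrections is -15.1 kcal/mol; four in five stay between -17.1 kcal/mol and -13.3 kcal/mol; where no class is known, take 15.1 kcal/mol off the electronic reaction energy and keep a margin of 2.0 kcal/mol. The margin is too narrow for some kinds of splitting, though, which take off about 18 kcal/mol. In this class by itself 326 steps are counted: a median correction of -16.3 kcal/mol, with four in five from -17.0 kcal/mol to -15.7 kcal/mol; this step lies inside that range. To estimate the reaction energy in free energy of a further step of this class, take 16.3 kcal/mol off its electronic reaction energy and allow 0.7 kcal/mol (how far that range reaches from its median); the two margins come from how far the corrections scatter; the error of the level itself is in neither. This step by the coarser rule: -1.0 kcal/mol, against -2.3 kcal/mol from the calculation, a gap of 1.3 kcal/mol, inside that rule's margin of 2.0 kcal/mol. The class's rule yields 14.1 kcal/mol less 16.3 kcal/mol, that is -2.2 kcal/mol, and leaves 0.1 kcal/mol to the computed -2.3 kcal/mol: inside the class's margin of 0.7 kcal/mol; of the two the class's rule lands nearer. A basis as small as def2-SVP describes oxidised sulfur poorly. For steps of this kind the more reliable ωB97M-V/def2-TZVP puts the electronic reaction energy about 6 kcal/mol lower than B3LYP-D3(BJ)/def2-SVP does, which would make it about +8 kcal/mol for this step.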